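Student: How high is the barrier when the alcohol hands two hydrogens across to the amidine, and what does the saddle point look like?

Tutor: Let me begin with somebody who saw only the drawn structures. The forecaster pictured two hydrogens crossing in a single cyclic event. It reasoned that the hydrogen on carbon would travel as a hydride-like unit, while the hydroxyl hydrogen would travel as a proton. The forecaster argued that the two transfers should be coupled through the growing carbonyl group. The forecaster thought the dimethylamino group would feed electron density into the carbon-nitrogen double bond, so that the receiving carbon should be a poor taker of hydride. It reasoned that the alcohol carbon would have nothing beyond the oxygen lone pair to help the hydride leave. The barrier was expected to be high for these reasons. The forecaster concluded that a hydride shift to such a reluctant carbon should have its transition state on the product side. It expected the breaking carbon-hydrogen bond of the alcohol to be strongly stretched there. The forecaster mistakenly thought the nitrogen would become basic only as the hydride arrives (an amidine's imine nitrogen is already strongly basic), and so reasoned that the proton should trail somewhat. The new bond from nitrogen to hydrogen was still expected to be short enough to count as largely made.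

Now to the molecules themselves, with names we can keep: partner A is `[CH3:5][OH:7]`, which bears H7, H5, C5 and O7, and partner B is `[H]/[N:6]=[C:9](\C)N(C)C`, which bears N6 and C9. Reading the drawing, C9-H5 forms and N6-H7 forms, while C5-H5 breaks and O7-H7 breaks. The reacting atoms H7, O7, C5, H5, C9 and N6 close a ring of six atoms at the transition state. The products are `C=O` and `CC(N)N(C)C`.

Start with geometry, and with the hydrogen that leaves carbon. In the alcohol the optimised structure has a C5-H5 distance of 1.11 Å at the reactant end of the path, and at the saddle point it has a C5-H5 distance of 1.34 Å at the transition state. On that length, the forecast of 1.42 Å for C5-H5 is 0.08 Å longer than the calculated value and counts as a hit. The same hydrogen is met on the other side by a C9-H5 distance of 1.46 Å.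

Next the hydroxyl hydrogen. It starts from an O7-H7 distance of 0.99 Å at the reactant end of the path and the saddle point shows an O7-H7 distance of 1.59 Å at the transition state. Toward nitrogen the calculation finds an N6-H7 distance of 1.07 Å, to be set beside an N6-H7 distance of 1.02 Å at the product end of the path. The blind forecast of 1.15 Å for N6-H7 at the transition state is 0.08 Å longer than the calculated value and counts as a hit.

Lengths tell only part of how far a bond has come, and for the remainder we need a convention: the bond orders are of Wiberg's kind, in the IAO basis and the charges are IAO charges, at B3LYP-D3(BJ)/def2-SVP. For the hydrogen moving between oxygen and nitrogen, O7-H7 stands at 82% of its change in bond order at the transition state, and N6-H7 stands at 80% of its change in bond order. For the hydrogen moving between the two carbons, C5-H5 stands at 46% of its change in bond order, and C9-H5 stands at 43% of its change in bond order. The forecaster's guess that the proton would trail the hydride does not hold: the proton is ahead. Over the whole ring, the four forming and breaking bonds have made 63% of their change in bond order on average. As to where the saddle point sits, the blind forecast that the transition state would be late holds: the saddle point is late. About the sequence, along the path C5-H5 lags behind N6-H7, and along the path O7-H7 and N6-H7 change together.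

That leaves your question about height. A word on bookkeeping comes before any energy: energies are given in electronic energy at ωB97M-V/def2-TZVP//B3LYP-D3(BJ)/def2-SVP in the gas phase, unless something else is named, and a barrier is counted from the complex of the two partners. The climb to the six-membered ring comes out as a 42.6 kcal/mol barrier in electronic energy above the complex of the two partners at ωB97M-V/def2-TZVP//B3LYP-D3(BJ)/def2-SVP in the gas phase. Against this number, the blind forecast of 40.0 kcal/mol for the barrier in electronic energy above the complex of the two partners at ωB97M-V/def2-TZVP//B3LYP-D3(BJ)/def2-SVP in the gas phase lies 2.6 kcal/mol under the calculated value.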